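On seeing the structures, the forecaster thought at once of the small ring that the reacting atoms would have to make. The reactant is `C[O:7][CH:1](O)[C:5](C)(C)[C:9]#N`. The carbon C1 bears a hydrogen, a hydroxyl group and the methoxy oxygen O7. Next to it stands C5, which carries two methyl groups and the cyano carbon C9. The products are `C[C:5](C)=[CH:1]O` and `C[O:7][C:9]#N`. Setting the two sides next to each other, one reads off what has to change. O7-C9 forms. C5-C9 breaks, and C1-O7 breaks. C5-C1 rises to a double bond. The whole change is written `C[O:7][CH:1](O)[C:5](C)(C)[C:9]#N>>C[C:5](C)=[CH:1]O.C[O:7][C:9]#N`.

The forecaster reasoned that all the changing bonds would lie within one ring of four atoms, and that poor overlap in such a ring should make the climb a costly one. It reasoned that the groups around the ring would give some help. The hydroxyl group on C1 was expected to push electrons toward C1 as the methoxy oxygen departs. The cyano carbon was expected to accept O7 readily, with negative charge taken up by the nitrogen. The forecaster pictured an oxygen like that of an alkoxide bridging a C1 with positive character and the cyano carbon. To the forecaster the two sides should lie close in energy, so it expected a central transition state. In the forecaster's view C5-C9 would be well stretched there but still interacting, and O7-C9 would be only partly made. Both of these distances were therefore guessed well beyond the length of an ordinary single bond.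

The saddle point and the energies are the RGD1 data set's: electronic energies at B3LYP-D3/TZVP in the gas phase, each side as the set optimised it, each molecule on its own. The set assigned the saddle point to this reaction with a trained classifier and reports no path followed from it at a DFT level. Bond orders (Wiberg, IAO basis) and IAO charges are ours, at B3LYP-D3(BJ)/def2-SVP on the set's geometries.

The geometry of the ring of four atoms comes first. For the new bond from the methoxy oxygen to the cyano carbon, the optimised saddle point has an O7-C9 distance of 1.56 Å at the transition state. On that distance, the forecast of 1.90 Å for O7-C9 was 0.34 Å too long. The bond from the quaternary carbon to the cyano group is the next one to look at, and the calculation finds a C5-C9 distance of 1.59 Å. The forecast of 2.10 Å for C5-C9 was 0.51 Å too long. The third side of the ring is the bond that releases the methoxy group from C1, and here the structure shows a C1-O7 distance of 2.00 Å.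

The bond orders describe the same picture in another currency. The two bonds to C9 carry an O7-C9 bond order of 0.66 and a C5-C9 bond order of 0.79. The other two sides of the ring show a C1-O7 bond order of 0.36 and a C5-C1 bond order of 1.07. Of the two bonds that break, the bond order of C5-C9 at the transition state, 0.79, is larger than that of C1-O7, 0.36. Each bond's share of its change between reactant and product can be set beside this: O7-C9 has made 56% of its change in bond order at the transition state, and C5-C9 has made 22% of its change in bond order. For the bond to the departing methoxy oxygen, C1-O7 has made 63% of its change in bond order. Comparing the two bonds at the cyano carbon, O7-C9 is further along than C5-C9 at the transition state. Over the whole ring, the three forming and breaking bonds have made 47% of their change in bond order on average at the transition state. As for where the saddle point stands between the two sides, the blind forecast that the transition state would be central holds: this is a central transition state.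

Now the energies. The two products come out with a reaction energy of 35.0 kcal/mol. At this level, with the products taken separately, that is further uphill than the forecaster's guess that the two sides would lie close in energy. For the way back, from enol and cyanate to the reactant, there is a 36.6 kcal/mol reverse barrier above the separate products. In the forward direction the computed climb is a 71.6 kcal/mol barrier above the reactant. Here the blind forecast of 54.0 kcal/mol for the barrier was 17.6 kcal/mol too low.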